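In the reactant of the step `[H]/N=[C:7]([C:3](C)=[CH:2][CH3:4])\[CH:1]=N\[H]>>C[C:3]([CH:2]=[CH2:4])=[C:7]=N.N=[CH2:1]`, C7 and C1 are neighbouring imine carbons, each double-bonded to a nitrogen that bears a hydrogen, and C3, next to C7, carries a methyl group. This step is classed by the bonds that change in it: a carbon-hydrogen bond forms, a carbon-carbon bond breaks, a carbon-hydrogen bond breaks, two carbon-carbon single bonds become double bonds and a carbon-carbon double bond becomes a single bond; the other members are steps that start from one molecule, taken from two public data sets and computed anew, that share this pattern. Membership goes by the changing bonds and by which of them share an atom, not by what else the molecule bears; the largest member has 9 non-hydrogen atoms. The reactant, `[H]/N=[C:7](\[CH:1]=N\[H])[C:3](C)=[CH:2][CH3:4]`, is an open chain in which C1 bears one hydrogen and C7 carries an alkenyl arm through C3. In that arm, C3 is double-bonded to C2, C2 bears one hydrogen, and C4 is a methyl carbon with three hydrogens, H4 among them. The C4-H4 bond breaks and the C1-H4 bond forms. The C7-C1 bond breaks, which divides the chain into two molecules. C4-C2 rises to a double bond, C3-C2 drops to a single bond, and C7-C3 rises to a double bond. At the saddle point the reacting atoms H4, C4, C2, C3, C7 and C1 form a ring of six atoms. Of the two products, `[CH2:4]=[CH:2][C:3](C)=[C:7]=N` holds C7 between two double bonds, one to C3 and one to its nitrogen, and ends in a methylene group at C4; `[CH2:1]=N` is methanimine, with H4 and a second hydrogen on C1. In this class one molecule passes through the saddle point; its barriers here are measured from the minimum at the reactant end of the path, at B3LYP-D3(BJ)/def2-SVP, gas phase, on that level's own geometries and harmonic frequencies. To the electronic barrier is added the change in zero-point energy, the energy that a molecule's vibrations keep even at absolute zero. This step has an electronic barrier of 63.5 kcal/mol; with zero-point energy it stands at 59.6 kcal/mol: a correction of -3.9 kcal/mol. 30 steps of the class are counted: their median correction is -4.6 kcal/mol, and four of five run from -5.7 kcal/mol to -3.9 kcal/mol; this step's correction lies at the upper end of that range. With only the electronic barrier of a further step in hand: take off 4.6 kcal/mol, keep 1.1 kcal/mol as margin; at least four of five counted steps lay inside. Checked on this step itself: 58.9 kcal/mol from the rule, 59.6 kcal/mol from the calculation, a distance of 0.7 kcal/mol, inside the margin. B3LYP-D3(BJ)/def2-SVP puts this step's electronic barrier too low: on the same geometries ωB97M-V/def2-TZVP gives 71.3 kcal/mol.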